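Both reactants, `[CH2:5]=[C:6]([CH2:4][O:2][C:3](=[CH2:7])OC)COC(C)=O` and `[CH2:7]=[C:3](OC)[O:2][CH2:4][C:6](=[CH2:5])C(=O)N(C)C`, carry a methoxy group on C3, and C3 holds a double bond to the methylene end C7. O2 links C3 to C4, C4 is bonded to C6, and C6 holds a double bond to C5. The two differ only in the group on C6. In the acetoxymethyl member a methylene stands between C6 and the acetate oxygen. In the dimethylcarbamoyl member the carbonyl carbon of the amide sits directly on C6.

What does the step do to these atoms? C7-C5 forms and O2-C4 breaks. C3-O2 rises to a double bond and C4-C6 rises to a double bond, while C7-C3 and C6-C5 each drop to a single bond. The six reacting atoms form a boat-shaped ring at the transition state. C5 gains a bond, C4 loses one, and C6 stands between them, with the varied group attached.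

What should the group do to the barrier? The forecaster reasoned that the acetoxymethyl group would have a small influence on the reacting bonds. It thought that this group could not conjugate with the allyl fragment. The forecaster pictured C7 as a nucleophile adding to C5. It reasoned that the carbonyl group on C6 would make C5 a better acceptor. It expected that group to stabilise negative character as the new bond grew. The forecaster concluded that the dimethylcarbamoyl member would have the lower barrier, and it guessed a size for the gap.

The level is ωB97M-V/def2-TZVP//B3LYP-D3(BJ)/def2-SVP in the gas phase and the energies are given in electronic energy, unless something else is named; a barrier is counted from the reactant at its lowest located minimum. The blind forecast that the dimethylcarbamoyl member would have the lower barrier holds: the barrier in electronic energy above the reactant at its lowest located minimum at ωB97M-V/def2-TZVP//B3LYP-D3(BJ)/def2-SVP in the gas phase for the dimethylcarbamoyl member, 24.3 kcal/mol, is lower than that for the acetoxymethyl member, 27.1 kcal/mol. For the size of the gap, the blind forecast of 2.0 kcal/mol for the gap by which the dimethylcarbamoyl member would lie below the other, both barriers taken in electronic energy above the reactant at its lowest located minimum at ωB97M-V/def2-TZVP//B3LYP-D3(BJ)/def2-SVP in the gas phase, came out 0.8 kcal/mol too small, which counts as a hit. From one member to the other, the barrier in electronic energy above the reactant at its lowest located minimum at ωB97M-V/def2-TZVP//B3LYP-D3(BJ)/def2-SVP in the gas phase of the acetoxymethyl member lies 2.8 kcal/mol above that of the dimethylcarbamoyl member.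

What do the two transition states look like? The charges are IAO charges and the bond orders are of Wiberg's kind, in the IAO basis, at B3LYP-D3(BJ)/def2-SVP. The varied group stands between the forming and the breaking bond, and these two come up for each member in turn. At the transition state of the acetoxymethyl member, O2-C4 is further along than C7-C5. C7-C5 and O2-C4 are about equally far along at the transition state of the dimethylcarbamoyl member.

How evenly do the two bonds change? The synchronicity at the transition state of the dimethylcarbamoyl member, 0.97, is larger than that at the transition state of the acetoxymethyl member, 0.73. The two members are about the same in the mean share of their change in bond order that the two forming and breaking bonds have made, the charge on C7 and the charge on C5, all at the transition state.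

What sits on the ends of the breaking bond? Here the charge on O2 at the transition state of the dimethylcarbamoyl member, -0.40 e, is more positive than that at the transition state of the acetoxymethyl member, -0.43 e, and the charge on C4 at the transition state of the dimethylcarbamoyl member, -0.07 e, is more positive than that at the transition state of the acetoxymethyl member, -0.10 e.

Where on the path do the two saddle points stand? The transition state is early in both members.

Where does the step end? Both products hold an ester at C3 and a double bond between C6 and C4. The reaction energy in electronic energy between the separate, relaxed molecules of the two sides at ωB97M-V/def2-TZVP//B3LYP-D3(BJ)/def2-SVP in the gas phase for the acetoxymethyl member, -37.7 kcal/mol, is higher than that for the dimethylcarbamoyl member, -39.1 kcal/mol.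

Last comes a second pair of barriers, where the barrier in electronic energy above the reactant at its lowest located minimum at B3LYP-D3(BJ)/def2-SVP in the gas phase for the acetoxymethyl member, 21.3 kcal/mol, is higher than that for the dimethylcarbamoyl member, 18.5 kcal/mol.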